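`C[C:4]#[N+:1][C-:2](c1ccccc1)[CH:7]=[CH2:3]>>C[C:4]1=[N:1][C:2](c2ccccc2)=[CH:7][CH2:3]1`

`CO[C-:2]([CH:7]=[CH2:3])[N+:1]#[C:4]C>>CO[C:2]1=[CH:7][CH2:3][C:4](C)=[N:1]1`

The pair shown is made of two reactions of a single class: from left to right as drawn, a 1,5-electrocyclisation of a C-vinyl nitrile ylide each time.

The phenyl member and the methoxy member share the same reacting chain, whose atoms run in the sequence C4, N1, C2, C7, C3, with a methyl group on C4. On the left-hand side of each reaction, C4-N1 is drawn as a triple bond and C7-C3 as a double bond, while N1 carries a formal positive charge and C2 a formal negative charge. The right-hand side of each reaction is an uncharged five-membered ring containing one nitrogen atom. C4-C3 is the new bond, and it joins the two ends of the chain. C4-N1 is drawn as a double bond on the right-hand side, C7-C3 drops to a single bond, and C2-C7 rises to a double bond. The two formal charges are gone. The one changed group stands on C2 on both sides: a phenyl group in the phenyl member, and a methoxy group, attached through its oxygen, in the methoxy member. C2 is itself an atom whose bonds change, and it lies two bonds from each of C3 and C4, the atoms of the new bond.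

The four numbers rest on the structures optimised at B3LYP-D3(BJ)/def2-SVP, on which the harmonic frequencies are computed at the same level; lower means more negative or less positive, and a lower member is named only where the two differ by more than 1.0 kcal/mol; for both members the reaction energy is taken between the reactant and the product, each at its lowest located minimum, right-hand side less left-hand side; the reaction energies compared come from the single level B3LYP-D3(BJ)/def2-SVP, for the gas phase; each free energy is that of ideal gases at 1 atm and 298.15 K. In electronic energy the reaction energy of the phenyl member is -43.0 kcal/mol and that of the methoxy member -45.8 kcal/mol; the difference comes to 2.8 kcal/mol, and the lower value belongs to the methoxy member. The reaction energies in free energy are -39.6 kcal/mol (the phenyl member) and -41.8 kcal/mol (the methoxy member); the difference comes to 2.2 kcal/mol, and the lower value belongs to the methoxy member. On paper, the methoxy member's reaction forwards and the phenyl member's backwards add up to an exchange, whose energy is the methoxy member's reaction energy less the phenyl member's. The step from electronic energy to free energy changes the reaction energy of the phenyl member by +3.4 kcal/mol and that of the methoxy member by +4.0 kcal/mol; that takes the difference from -2.8 kcal/mol to -2.2 kcal/mol: a change of 0.6 kcal/mol. Within the class (112 counted pairs from 98 reactions), the median shift of a reaction energy is 3.9 kcal/mol in size, the median change of a difference 0.6 kcal/mol; eight in ten differences change by 1.1 kcal/mol or less; ranking is possible in electronic energy for 81 pairs: in free energy the ranking comes out the same in 78, opposite in none, too close to call in 3; this pair is part of that count. For a pair of the class that was not counted, carry the difference in electronic energy over unchanged; eight times out of ten the difference in free energy lies within 1.1 kcal/mol of that; the lower member stays the lower in 78 of 81 pairs that can be ranked; for a single reaction energy the median shift is 3.9 kcal/mol, two times the difference's 0.6 kcal/mol or more; the accuracy of the harmonic treatment is not what these counts test. This pair's own difference changes by 0.6 kcal/mol between the two settings, within the rule's 1.1 kcal/mol; the methoxy member stays the lower member, in electronic energy and in free energy.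

How often such an estimate holds was counted on some computed cases of the class; for further cases it may hold less often.

With the geometries unchanged, a better level, ωB97M-V/def2-TZVP, gives electronic reaction energies of -52.1 kcal/mol for the phenyl member and -54.4 kcal/mol for the methoxy member.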